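`O=[C:2]1[CH:8]=[C:3](C(F)(F)F)[C@@H:6]1c1ccncc1`

The bonds at issue are C2-C6, C2-C8, C3-C6 and C8-C3, and they stand in this reaction: `O=[C:2]1[CH:8]=[C:3](C(F)(F)F)[C@@H:6]1c1ccncc1>>O=[C:2]=[CH:8]/[C:3](C(F)(F)F)=[CH:6]/c1ccncc1`. As drawn, from left to right, this step is an electrocyclic ring opening of a cyclobutenone to a vinylketene.

The reactant is built on a four-membered carbocycle of C2, C8, C3 and C6. C2 is the carbonyl carbon: it holds its oxygen by a double bond and is joined within the ring by single bonds to C8 and C6. C8 bears one hydrogen and is linked to C3 by the double bond of the ring. C3 carries the trifluoromethyl group. C6 is the saturated ring atom, and it bears one hydrogen and a pyridine ring, attached through the carbon opposite the pyridine nitrogen. With four different substituents, C6 is a stereocentre, and the drawing specifies its configuration.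

As drawn, no bond forms between atoms that were unbonded in the reactant, and one bond breaks. C2-C6 breaks, and the ring is gone. C2-C8 rises to a double bond, which leaves C2 with two double bonds, one to oxygen and one to C8: this is the ketene unit of the open-chain product. C8-C3 drops to a single bond. C3-C6 rises to a double bond, and this new alkene bears the trifluoromethyl group on C3 and a hydrogen and the pyridine ring on C6. The drawn product places C8 and the pyridine ring on opposite sides of that double bond, and C6 is no longer a stereocentre. The trifluoromethyl group and the pyridine ring keep all their own bonds as drawn.

Counted from the reactant at its lowest located minimum; in this class one molecule passes through the saddle point; all at B3LYP-D3(BJ)/def2-SVP in the gas phase, the geometries and harmonic frequencies too. Added here is the change in zero-point energy, the energy that a molecule's vibrations keep even at absolute zero. This reaction's barrier: 19.7 kcal/mol in electronic energy, 18.1 kcal/mol with zero-point energy; the correction is -1.6 kcal/mol. In the 606 reactions counted for this class the median correction is -1.7 kcal/mol, four in five from -1.9 kcal/mol to -1.5 kcal/mol. What to try on a further reaction of the class: take off 1.7 kcal/mol, allow a margin of 0.2 kcal/mol; at least four cases in five stayed inside that. For this reaction the median correction gives 18.0 kcal/mol, the computed barrier 18.1 kcal/mol: a gap of 0.1 kcal/mol, inside the margin.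

How often such an estimate holds was counted on some computed cases of the class; for further cases it may hold less often.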